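Two bonds have to be made in `CC[C:8]#[N+:2][CH2-:5].CCC[C:6]#[N:1]>>CCC[C:6]1=[N:1][CH2:5][N:2]=[C:8]1CC`, C8-C6 and C5-N1, and none is drawn as broken. The step drawn here, read from left to right, is a 1,3-dipolar cycloaddition of a nitrile ylide to a cyano group. In the nitrile ylide `[CH2-:5][N+:2]#[C:8]CC`, C8 is joined to N2 by a triple bond and N2 is joined to C5 by a single bond. N2 bears the formal positive charge. C5, a methylene end with two hydrogens, bears the formal negative charge, and C8 carries an ethyl group. The other molecule, `CCC[C:6]#[N:1]`, has C6 joined to N1 by a triple bond; C6 carries a propyl group, and N1 is a terminal atom. C8-C6 forms between the two nitrile carbons, and C5-N1 forms between the methylene end and the nitrogen of the cyano group. The product `CCC[C:6]1=[N:1][CH2:5][N:2]=[C:8]1CC` has a new five-membered ring and bears no formal charge. In it, C6 has a double bond to N1, C8 has a double bond to N2, and C5 is a methylene between the two nitrogens. Geometries from B3LYP-D3(BJ)/def2-SVP; on them electronic energies in the gas phase, barriers from the separated molecules. Between B3LYP/def2-SVP and B3LYP-D3(BJ)/def2-SVP this step's barrier moves by -5.4 kcal/mol: from 10.9 kcal/mol to 5.5 kcal/mol. For that change the class's median is -6.2 kcal/mol over 34 steps computed alike; eight of ten lie between -8.2 kcal/mol and -5.1 kcal/mol; this step lies inside that span. The class's median added to the barrier at B3LYP/def2-SVP estimates the barrier at B3LYP-D3(BJ)/def2-SVP for a next step computed alike, 2.0 kcal/mol being the allowance: it held in eight of ten or more of these steps. Before anything is added, this step's two barriers stand 5.4 kcal/mol apart; the sum with the median is 4.7 kcal/mol, 0.8 kcal/mol the distance left: within the allowance. The 34 steps counted include this step.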